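Methyl member: `C/[N:3]=[N+:4](\C)[N-:5]C(=O)C(F)(F)F.C[CH:7]=[CH2:6]>>C[N:3]1[N:4](C)[N:5](C(=O)C(F)(F)F)[CH2:6][C@@H:7]1C`

Methoxycarbonyl member: `C/[N:3]=[N+:4](\C)[N-:5]C(=O)C(F)(F)F.COC(=O)[CH:7]=[CH2:6]>>COC(=O)[C@H:7]1[N:3](C)[N:4](C)[N:5](C(=O)C(F)(F)F)[CH2:6]1`

The pair shown is made of two reactions of a single class: from left to right as drawn, a 1,3-dipolar cycloaddition of an azimine to an alkene each time.

Same in both reactions: the left-hand side has the azimine `C/[N:3]=[N+:4](\C)[N-:5]C(=O)C(F)(F)F`, a chain N3, N4, N5 with a double bond N3-N4, a positive charge on N4, a negative charge on N5, and the trifluoroacetyl group on N5. Its partner is an alkene with the double bond C7-C6, where C6 is a methylene end. For the methyl member that alkene is `[CH2:6]=[CH:7]C`, for the methoxycarbonyl member `[CH2:6]=[CH:7]C(=O)OC`. The right-hand side of each member is one molecule, built on a saturated ring of five atoms: N3, N4, N5, C6, C7. Two bonds are new there, alike in both reactions: N3-C7 forms and N5-C6 forms. As drawn, nothing breaks outright: N3-N4 drops to a single bond, C7-C6 drops to a single bond, and the charges on N4 and N5 are gone. The one group that differs is the group on C7: methyl in the methyl member, methoxycarbonyl in the methoxycarbonyl member. On the left-hand side it sits directly on the alkene carbon C7, an atom whose bonds change. On the right-hand side it sits on that same atom, now a ring carbon, so it stands on one end of the new bond N3-C7 and next to C6, the carbon end of the new bond N5-C6.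

Lower means more negative or less positive, and a lower member is named only where the two differ by more than 1.0 kcal/mol; a reaction energy is, for both members, the difference between the separate, relaxed molecules of the two sides, left-hand side subtracted from right-hand side; the level B3LYP-D3(BJ)/def2-SVP and the gas phase are common to the four reaction energies; neither kind of energy has structures of its own: structures and harmonic frequencies are those of B3LYP-D3(BJ)/def2-SVP; each free energy is that of ideal gases at 1 atm and 298.15 K; two molecules end as one in both reactions: translation and rotation are given up for vibration, a loss of entropy that the free energy counts and the electronic energy does not.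

In electronic energy the methyl member shows a reaction energy of -44.8 kcal/mol, the methoxycarbonyl member one of -43.7 kcal/mol; the methyl member's reaction energy is the lower of the two, by 1.1 kcal/mol.

The methyl member's reaction energy in free energy amounts to -25.5 kcal/mol, the methoxycarbonyl member's to -24.4 kcal/mol; the difference comes to 1.1 kcal/mol, and the lower value belongs to the methyl member.

Run the methoxycarbonyl member's reaction forwards and the methyl member's backwards, on paper: the energy of that exchange is the methoxycarbonyl member's reaction energy less the methyl member's.

The shifts from electronic energy to free energy are +19.3 kcal/mol (the methyl member) and +19.3 kcal/mol (the methoxycarbonyl member): the difference stays at +1.1 kcal/mol, the same to the tenth.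

The count for this class covers 289 pairs built from 214 reactions: 0.6 kcal/mol is the median size of a difference's change, 19.2 kcal/mol that of a reaction energy's shift; in eight pairs out of ten the change is 1.0 kcal/mol or less; a lower member is named in electronic energy in 224 pairs; in free energy that member stays lower in 208, gives way in none, and the call is too close in 16; this pair is part of that count.

For a pair of the class that was not counted, take the difference as it stands in electronic energy and use that value in free energy: eight pairs out of ten stay within 1.0 kcal/mol; of the 224 ranked pairs the ranking survives in 208; single reaction energies are shifted at least twice as much, 19.2 kcal/mol against 0.6 kcal/mol in the median; what is measured is the change of the kind of energy, not the error of the harmonic treatment.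

The rule holds exactly here: the difference is the same to the tenth at both settings; and the methyl member keeps the lower reaction energy from electronic energy to free energy.

How often such an estimate holds was counted on some computed cases of the class; for further cases it may hold less often.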